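Two new carbon-carbon bonds have to be made when `C=C/[CH:5]=[N+:6](/C)[CH2-:2]` meets `CS[C:7]#[CH:1]`: one from C5 and one from C2, each to a carbon of the triple bond C7-C1. No bond has to break outright. C5-N6 drops to a single bond, and C7-C1 goes from a triple to a double bond. In the drawing, C5 carries a vinyl group and a double bond to N6. N6 bears a methyl group and the positive charge, and C2 is the methylene end on N6, with the negative charge. In the other molecule, C7 bears the methylthio group and C1 bears a hydrogen. Both possible products contain a ring of five atoms: C5, N6, C2, C1 and C7.

The fork lies in the pairing of the ends. On the substituted carbon at substituted carbon path, C5 meets C7 and C2 meets C1: C5-C7 and C2-C1 form, and the product is `C=C[C@H:5]1[C:7](SC)=[CH:1][CH2:2][N:6]1C`. On the substituted carbon at unsubstituted carbon path, C5 meets C1 and C2 meets C7: C5-C1 and C2-C7 form, and the product is `C=C[C@@H:5]1[CH:1]=[C:7](SC)[CH2:2][N:6]1C`. The methylthio group thus ends up on the ring carbon joined to C5 in one product and on the ring carbon joined to C2 in the other. Several questions are open. How far have the new bonds come at each transition state? How high is each barrier? Which of the two pairings has the lower one? What separates the two transition states?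

The progress of each new bond is read from its bond order, and bond orders are Wiberg bond orders in the IAO basis and charges are IAO charges, at B3LYP-D3(BJ)/def2-SVP. The pairing of C5 with C7 comes under inspection here. In the optimised structure, C5-C7 has made 11% of its change in bond order at the transition state of the substituted carbon at substituted carbon path, and C2-C1 has made 21% of its change in bond order. The same question now goes to the rival pairing, with its bonds C5-C1 and C2-C7. The calculation finds that C5-C1 has made 18% of its change in bond order at the transition state of the substituted carbon at unsubstituted carbon path, and C2-C7 has made 19% of its change in bond order. For this pairing, at the transition state of the substituted carbon at unsubstituted carbon path, C2-C7 and C5-C1 are about equally far along.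

How high does each saddle point lie, with both paths starting from the same two molecules? Unless something else is named, an energy here is an electronic energy at ωB97M-V/def2-TZVP on geometries from B3LYP-D3(BJ)/def2-SVP in the gas phase and a barrier is counted from the separated molecules. In the calculation, the barrier in electronic energy above the separated molecules at ωB97M-V/def2-TZVP//B3LYP-D3(BJ)/def2-SVP in the gas phase on the substituted carbon at unsubstituted carbon path, -2.1 kcal/mol, and that on the substituted carbon at substituted carbon path, -1.9 kcal/mol, are about the same. Set side by side, the barrier in electronic energy above the separated molecules at ωB97M-V/def2-TZVP//B3LYP-D3(BJ)/def2-SVP in the gas phase of the substituted carbon at substituted carbon path and that of the substituted carbon at unsubstituted carbon path lie 0.2 kcal/mol apart, which counts as about the same. On the choice between the two pairings, the substituted carbon at unsubstituted carbon path and the substituted carbon at substituted carbon path lie too close to name a winner.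

What of the transition states themselves? For their place along the reaction, the transition state is early in both paths. At the two carbon ends of the nitrogen-bearing molecule, the two paths are about the same in the charge on C5 and the charge on C2, all at the transition state. The pairings differ in which carbon of the triple bond meets which end, and the next place to look is the charge on those two carbons. The computed structure carries -0.25 e on C7 at the transition state of the substituted carbon at substituted carbon path and -0.27 e on C1. The rival structure carries -0.28 e on C1 at the transition state of the substituted carbon at unsubstituted carbon path and -0.24 e on C7.

The two products remain to be compared. For the overall change in energy, the reaction energy in electronic energy between the separate, relaxed molecules of the two sides at ωB97M-V/def2-TZVP//B3LYP-D3(BJ)/def2-SVP in the gas phase on the substituted carbon at unsubstituted carbon path, -84.7 kcal/mol, and that on the substituted carbon at substituted carbon path, -84.7 kcal/mol, are about the same. The barriers can also be read with the method used for the geometries, and there the barrier in electronic energy above the separated molecules at B3LYP-D3(BJ)/def2-SVP in the gas phase on the substituted carbon at unsubstituted carbon path, -4.0 kcal/mol, and that on the substituted carbon at substituted carbon path, -4.5 kcal/mol, are about the same.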